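The forecaster had the drawn structures, the list of bonds that change, the method and the medium, and the questions to answer. It had no geometry, no energy and no bond order from any calculation.

The reactant is `[H]/N=[CH:5]/[CH:9](C)[CH:8](O)[OH:4]`. C9 carries a methyl group and sits between the imine carbon C5 and the diol carbon C8, which bears two hydroxyl groups, one of them O4. The products are `C/[CH:9]=[CH:8]/O` and `[H]/N=[CH:5]/[OH:4]`. Set side by side, the drawings say what has to change: C5-O4 forms, C9-C5 breaks and C8-O4 breaks, and C8-C9 rises to a double bond. The four reacting atoms O4, C8, C9 and C5 make a ring of four at the saddle point.

The forecaster reasoned that a four-centre shift of this kind should have a high barrier. It thought that three features would soften it. The forecaster argued that the second hydroxyl group on C8 could stabilise positive character there as O4 leaves. It held that the imine carbon C5 would welcome the incoming oxygen lone pair. The forecaster judged that the methyl group on C9 should mildly help the new carbon-carbon double bond. The forecaster concluded that the step would be a polar fragmentation, and that its barrier should sit below that of an unassisted four-centre migration. On the shape, the forecaster assumed that bond making and bond breaking at O4 would be alike in nature and that the two sides would be roughly equal in energy. The forecaster inferred that the transition state should be central, with the same length guessed for C5-O4 and for C8-O4.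

Now the calculation, geometry to begin with. The saddle point shows 1.58 Å for C5-O4 and 1.68 Å for C9-C5 and 2.02 Å for C8-O4 at the transition state. For the bonding a convention is needed: bond orders are Wiberg bond orders in the IAO basis and charges are IAO charges, at B3LYP-D3(BJ)/def2-SVP on the data set's geometries. The calculation gives a C5-O4 bond order of 0.69 at the transition state and a C8-O4 bond order of 0.33. For the carbon-carbon bonds it gives a C9-C5 bond order of 0.74 and a C8-C9 bond order of 1.12. On how far each of the oxygen bonds has come: C5-O4 has made 62% of its change in bond order, and C8-O4 has made 66% of its change in bond order. For the carbon-carbon bond that is to break, C9-C5 has made 25% of its change in bond order. Across the set, on average the three forming and breaking bonds stand at 51% of their change in bond order. The charges the calculation gives in the ring include a charge of 0.25 e on C8 and a charge of -0.54 e on O4.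

The energies need their convention too: unless something else is named, an energy here is an electronic energy at B3LYP-D3/TZVP in the gas phase, and a barrier is counted from the reactant as the data set optimised it on its own. The energies are the RGD1 data set's own, at B3LYP-D3/TZVP; the set assigned the saddle point to this reaction with a trained classifier and reports no path followed from it at a DFT level; bond orders and charges are ours, at B3LYP-D3(BJ)/def2-SVP on the data set's geometries. For the forward step the calculation gives a barrier of 72.9 kcal/mol in electronic energy at B3LYP-D3/TZVP in the gas phase (above the reactant as the data set optimised it on its own). Between the two sides it gives a reaction energy of 21.6 kcal/mol in electronic energy at B3LYP-D3/TZVP in the gas phase (between the molecules of the two sides, each as the data set optimised it on its own). Against the forecaster's guess of two sides roughly equal in energy, the calculation at this level puts the separate products higher than the reactant. For the way back it gives a reverse barrier of 51.3 kcal/mol in electronic energy at B3LYP-D3/TZVP in the gas phase (above the separate products, each as the data set optimised it on its own).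

That leaves the guesses, one at a time. On the height of the barrier: the blind forecast of 47.0 kcal/mol for the barrier in electronic energy at B3LYP-D3/TZVP in the gas phase (above the reactant as the data set optimised it on its own) came out 25.9 kcal/mol too low. On the new bond to oxygen: the blind forecast of 1.95 Å for C5-O4 at the transition state came out 0.37 Å too long. On the bond that oxygen gives up: the forecast of 1.95 Å for C8-O4 came out 0.07 Å too short, which counts as a hit. On the position of the saddle point: the blind forecast that the transition state would be central holds: the transition state is central.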